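The question is which bonds change when an azimine meets chloroethyne, and how high the barrier of that step is. In `C/[N:9]=[N+:2](\C)[N-:3]C(=O)C(F)(F)F.Cl[C:7]#[CH:4]>>C[N:9]1[N:2](C)[N:3](C(=O)C(F)(F)F)[CH:4]=[C:7]1Cl`, N9 and N2 each bear a methyl group, N3 bears a trifluoroacetyl group, C7 bears chlorine and C4 bears hydrogen. The step drawn here, read from left to right, is a 1,3-dipolar cycloaddition of an azimine to an alkyne. The azimine `C/[N:9]=[N+:2](\C)[N-:3]C(=O)C(F)(F)F` is an open chain of three nitrogens: N9 is double-bonded to N2, N2 carries a formal positive charge, and N3, singly bonded to N2, carries a formal negative charge. The alkyne `[CH:4]#[C:7]Cl` has its triple bond between C7 and C4, and C4 is the terminal carbon. Two bonds form, N9-C7 and N3-C4. N9-N2 drops to a single bond, and C7-C4 is drawn double in the product `C[N:9]1[C:7](Cl)=[CH:4][N:3](C(=O)C(F)(F)F)[N:2]1C`. That product carries no formal charges. Its five-membered ring is made of N9, N2, N3, C4 and C7, with the three nitrogens adjacent. The barriers told here are electronic energies, all at B3LYP-D3(BJ)/def2-SVP; nothing was optimised in a solvent model: the gas-phase geometries are kept, and the energy in such a model is computed on them as they are; a barrier is counted from the separated molecules. The barrier of this step is 6.3 kcal/mol in the gas phase, 9.3 kcal/mol in a conductor-like polarizable continuum model of toluene: the change of medium shifts the barrier by +3.0 kcal/mol. With 406 steps of this class counted, this change of medium moves the barrier by +2.0 kcal/mol in the median; +0.8 kcal/mol to +3.3 kcal/mol covers eight of ten steps; this step belongs to those counted and lies within that span. As for a further step of this class, to get the barrier in the conductor-like model of toluene, add 2.0 kcal/mol to the one in the gas phase; the margin that goes with the estimate is 1.3 kcal/mol (so far does the span reach from its median); no error of a continuum model is in that margin, only the spread of the shift; at 1.3 kcal/mol the margin is over half of the median's 2.0 kcal/mol: the rule says which way the barrier shifts rather than how far. This step's barrier by the rule is 6.3 kcal/mol plus 2.0 kcal/mol, which is 8.3 kcal/mol, while the conductor-like model of toluene gives 9.3 kcal/mol, so that 1.0 kcal/mol lies between the two, inside the margin; without the 2.0 kcal/mol of the rule the gap is 3.0 kcal/mol.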